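`C[C:2](C)=[NH:6].C[C:5](N)=[O:4]`

What sits at the reacting atoms? Two methyl groups stand on C2, the imine carbon of `C[C:2](C)=[NH:6]`, and one hydrogen stands on its nitrogen N6. A methyl group and an amino group stand on C5, the carbonyl carbon of the amide `C[C:5](N)=[O:4]`, and its oxygen O4 bears no further group. The reaction as drawn is `C[C:2](C)=[NH:6].C[C:5](N)=[O:4]>>C[C:5]1(N)[O:4][C:2](C)(C)[NH:6]1`. In this step a carbon-nitrogen bond forms, a carbon-oxygen bond forms, a carbon-nitrogen double bond becomes a single bond and a carbon-oxygen double bond becomes a single bond; the steps of its class, steps that start from two molecules, taken from a public data set and computed anew, all share this pattern of bonds between the same elements. Membership goes by the changing bonds and by which of them share an atom, not by what else the molecules bear; the largest member has 9 non-hydrogen atoms.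

Which bonds change, and between which atoms? C5-N6 forms, joining the amide carbon to the imine nitrogen. O4-C2 forms, joining the amide oxygen to the imine carbon. C5-O4 drops to a single bond, and C2-N6 drops to a single bond. At the saddle point the reacting atoms C2, N6, C5 and O4 form a ring of four atoms.

What is new in the product? The molecule `C[C:2]1(C)[NH:6][C:5](C)(N)[O:4]1` holds a four-membered ring in which oxygen and nitrogen stand opposite each other. C5 now bears the ring oxygen and the ring nitrogen beside its methyl and amino groups, and C2 bears the same two ring atoms beside its two methyl groups.

Both barriers are electronic energies in the gas phase, counted from the separated molecules, on geometries from B3LYP-D3(BJ)/def2-SVP. This step's barrier is 44.8 kcal/mol at B3LYP-D3(BJ)/def2-SVP and 46.1 kcal/mol at ωB97M-V/def2-TZVP: it moves by +1.3 kcal/mol. The class's own record, 88 steps computed alike: a median move of +1.0 kcal/mol, eight of ten from -0.4 kcal/mol to +2.4 kcal/mol: this step lies inside that span. A median move of +1.0 kcal/mol is less than the scatter around it: the allowance counts for more than the median; for a next step computed alike expect the barrier at ωB97M-V/def2-TZVP within 1.4 kcal/mol of its barrier at B3LYP-D3(BJ)/def2-SVP plus the class's median: eight of ten or more of the counted steps lay inside. Two distances for this step: 1.3 kcal/mol between its barriers at B3LYP-D3(BJ)/def2-SVP and at ωB97M-V/def2-TZVP as they stand, 0.3 kcal/mol once the median is added (45.8 kcal/mol): the latter is within the allowance. This step is itself among the 88 steps counted.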